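`CC(C)(C)/[C:2](=[N:5]\C)[C:8](C)=[N+:7]=[N-:3]>>CC(C)(C)[c:2]1[n:5](C)[n:3][n:7][c:8]1C`

`CC/[C:2](=[N:5]\C)[C:8](C)=[N+:7]=[N-:3]>>CC[c:2]1[n:5](C)[n:3][n:7][c:8]1C`

The two reactions shown share their class: either one, taken from left to right as drawn, is a ring closure of an alpha-diazoimine to a 1,2,3-triazole.

The two structures differ in a single group: the tert-butyl member carries a tert-butyl group where the ethyl member carries an ethyl group. On the left-hand side of each reaction stands the open-chain alpha-diazoimine. C2 is double-bonded to N5, the imine nitrogen, which carries a methyl group. C2 is also joined to C8, the diazo carbon, which carries a methyl group of its own and continues into N7 and then N3, with a formal plus charge on N7 and a formal minus charge on N3. On the right-hand side stands the triazole, a five-membered ring of C2, N5, N3, N7 and C8, with no formal charges. In both members the new bond is N5-N3, which closes the ring between the imine nitrogen and the end nitrogen of the diazo group. No atom leaves, and no pair of atoms loses its bond. As drawn, N5-C2 and C8-N7 drop to single bonds and C2-C8 rises to a double bond. The changed group sits on C2 on both sides: on the imine carbon at the left, on the ring carbon between N5 and C8 at the right. C2 is itself an atom whose bonds change, and N5, one end of the new bond, is its neighbour.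

Which member has the lower, that is the more negative, reaction energy is said only for differences above 1.0 kcal/mol; right-hand side less left-hand side, taken between the reactant and the product, each at its lowest located minimum: that is either member's reaction energy; the four numbers rest on the structures optimised in the gas phase; neither the kind of energy nor the level changes: each number is an electronic reaction energy at B3LYP-D3(BJ)/def2-SVP.

Taken in the gas phase, the reaction energy is -31.8 kcal/mol in the tert-butyl member's case and -26.0 kcal/mol in the ethyl member's: the tert-butyl member is lower in reaction energy by 5.8 kcal/mol.

The tert-butyl member has a reaction energy of -36.6 kcal/mol in a conductor-like polarizable continuum model of acetonitrile, the ethyl member one of -30.6 kcal/mol: the tert-butyl member is lower in reaction energy by 6.0 kcal/mol.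

On paper, the ethyl member's reaction forwards and the tert-butyl member's backwards add up to an exchange, whose energy is the ethyl member's reaction energy less the tert-butyl member's.

Putting the conductor-like model of acetonitrile in place of the gas phase shifts the tert-butyl member's reaction energy by -4.8 kcal/mol and the ethyl member's by -4.6 kcal/mol; that takes the difference from +5.8 kcal/mol to +6.0 kcal/mol: a change of 0.2 kcal/mol.

In this class, where 31 pairs of 31 reactions are counted, a reaction energy shifts by 4.4 kcal/mol in the median, a difference by 0.9 kcal/mol (sizes only); eight in ten differences change by 1.6 kcal/mol at most; of 23 pairs with a lower member in the gas phase, that member is still the lower in the conductor-like model of acetonitrile in 21, the other one in none, and the call is too close in 2; this pair is part of that count.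

For one more pair from the class, estimate the difference in the conductor-like model of acetonitrile by the one in the gas phase; eight times out of ten the two lie within 1.6 kcal/mol; of the 23 ranked pairs the ranking survives in 21; single reaction energies are shifted at least twice as much, 4.4 kcal/mol against 0.9 kcal/mol in the median; the accuracy of the continuum model is not what these counts test.

This pair: a change of 0.2 kcal/mol in the difference, within the 1.6 kcal/mol that covers eight pairs in ten; the tert-butyl member stays the lower member, in the gas phase and in the conductor-like model of acetonitrile.

How often such an estimate holds was counted on some computed cases of the class; for further cases it may hold less often.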